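`CC(C)/[CH:9]=[S+:4]/[O-:7].c1coc([CH:2]=[CH2:5])c1>>CC(C)[C@@H:9]1[S:4][O:7][C@H:2](c2ccco2)[CH2:5]1`

`CC(C)/[CH:9]=[S+:4]/[O-:7].Brc1ccc([CH:2]=[CH2:5])cc1>>CC(C)[C@H:9]1[S:4][O:7][C@@H:2](c2ccc(Br)cc2)[CH2:5]1`

As drawn, from left to right, either reaction is a 1,3-dipolar cycloaddition of a sulfine (a thiocarbonyl oxide) to an alkene.

The one difference between the two drawings is the group on C2. The 2-furyl member carries a furan ring there, joined through the ring carbon next to the ring oxygen. The 4-bromophenyl member carries a benzene ring with a bromine on the ring carbon opposite the point of attachment. In both members this group sits directly on an atom that gains a bond.

Everything else in the drawings is shared. The sulfine is the same molecule in both: C9 carries an isopropyl group and one hydrogen and is double-bonded to S4. S4 bears the positive charge and is single-bonded to O7, which bears the negative charge. Each alkene partner is a vinyl group on its ring: C2 holds the ring and one hydrogen, and C5 is the methylene end.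

Two bonds form in each reaction, C9-C5 and O7-C2, and no bond is drawn as breaking outright. C9-S4 drops to a single bond, and C5-C2 drops to a single bond. The drawn charges on S4 and O7 are gone in the products.

Each product is a saturated five-membered ring running from S4 through O7, C2, C5 and C9 back to S4, with one sulfur, one oxygen and three carbons. The isopropyl group stands on C9, the furan or bromobenzene ring stands on C2, and C5 is the methylene between them. C9 and C2 are stereocentres as drawn.

Gaps of 1.0 kcal/mol or less are left uncalled; all barriers here are electronic energies from one level, B3LYP-D3(BJ)/def2-SVP; no structure is optimised anew in the solvent model: the geometries are the gas-phase ones; both members' barriers are counted from the separated molecules.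

In the gas phase one finds a barrier of 3.0 kcal/mol for the 2-furyl member and of 3.9 kcal/mol for the 4-bromophenyl member; with 0.9 kcal/mol between the two, the barriers are too close to call.

In a conductor-like polarizable continuum model of acetonitrile the barrier is 2.6 kcal/mol for the 2-furyl member and 4.6 kcal/mol for the 4-bromophenyl member, a gap of 2.0 kcal/mol with the 2-furyl member as the lower.

Set against the gas phase, the conductor-like model of acetonitrile moves the 2-furyl member's barrier by -0.4 kcal/mol and the 4-bromophenyl member's by +0.7 kcal/mol; taken as the 4-bromophenyl member's barrier less the 2-furyl member's, the gap is +0.9 kcal/mol in the gas phase and +2.0 kcal/mol in the conductor-like model of acetonitrile, a move of 1.1 kcal/mol.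

With 450 pairs of 356 reactions of this class counted, the same change of medium moves a barrier by 2.2 kcal/mol in the median and a pair's gap by 0.7 kcal/mol, sizes without sign; eight of ten gaps move by 1.1 kcal/mol or less; taken over the 302 pairs whose gap is called in the gas phase: the same order in the conductor-like model of acetonitrile in 257, the other order in none, too close to call in 45; this pair is among those counted.

Where a further pair of the class comes in, the estimate of the gap in the conductor-like model of acetonitrile is the gap in the gas phase, to within 1.1 kcal/mol in eight cases of ten; the barriers themselves move at least twice as far: 2.2 kcal/mol in the median against 0.7 kcal/mol; the 1.1 kcal/mol comes from the spread of the gaps' moves and says nothing of the error of the continuum model.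

For this pair the gap's move is 1.1 kcal/mol: within the 1.1 kcal/mol that covers eight cases of ten; too close to call in the gas phase, the pair's order is called in the conductor-like model of acetonitrile: the 2-furyl member has the lower barrier.

How often such an estimate holds was counted on some computed cases of the class; for further cases it may hold less often.

Oxidised sulfur needs a larger basis than def2-SVP. The gas-phase barriers are better taken from ωB97M-V/def2-TZVP, which on the same geometries gives 13.9 kcal/mol for the 2-furyl member and 15.5 kcal/mol for the 4-bromophenyl member.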